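In `O=c1o[cH:4][cH:5][cH:7][cH:3]1.COC(OC)[CH:8]=[CH2:6]>>COC(OC)[C@H:8]1[C@H:4]2OC(=O)[C@H:3]([CH:7]=[CH:5]2)[CH2:6]1`, C3 stands next to the ring carbonyl, C4 carries the ring oxygen, C8 bears the carbon with two methoxy groups, and C6 is a bare methylene end. Along the ring, C3, C7, C5 and C4 run as a chain of four carbons, and the alkene partner offers C6 and C8. The new bonds are C3-C6 and C4-C8. C6-C8 drops to a single bond, C3-C7 and C5-C4 drop to single bonds, and C7-C5 rises to a double bond.

As drawn, from left to right, this step is a Diels-Alder reaction of a 2-pyrone with an alkene.

The forecaster reasoned that the ring's delocalization would be surrendered as the diene termini pyramidalized, and that this would push the barrier above that of a simple open-chain diene. The forecaster judged that the weakly withdrawing acetal would bring little rate enhancement. The forecaster expected a sluggish step. The forecaster argued that two sigma bonds replacing two pi bonds should make the reaction clearly downhill, and that lost delocalization and the new bicyclic framework should temper the gain.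

The first question is how high the saddle point stands. In what follows, barriers are counted from the separated molecules; unless something else is named they are given in electronic energy, in the gas phase, at ωB97M-V/def2-TZVP//B3LYP-D3(BJ)/def2-SVP. The calculation arrives at a 17.9 kcal/mol barrier in electronic energy above the separated molecules at ωB97M-V/def2-TZVP//B3LYP-D3(BJ)/def2-SVP in the gas phase. The blind forecast of 27.0 kcal/mol for the barrier in electronic energy above the separated molecules at ωB97M-V/def2-TZVP//B3LYP-D3(BJ)/def2-SVP in the gas phase was 9.1 kcal/mol too high.

Other functionals and basis sets can be placed beside this value. On the geometries optimised at B3LYP-D3(BJ)/def2-SVP, the saddle point's and those of the minima on both sides, the barrier in electronic energy above the separated molecules in the gas phase comes to 12.9 kcal/mol at B3LYP-D3(BJ)/def2-SVP, 12.9 kcal/mol at B3LYP-D3(BJ)/6-31G(d), 15.3 kcal/mol at M06-2X/6-311+G(d,p), 17.6 kcal/mol at M06-2X/def2-TZVP and 17.9 kcal/mol at ωB97M-V/def2-TZVP. Three shifts can then be stated against the level of the geometry itself. In the first comparison, going from B3LYP-D3(BJ)/def2-SVP to B3LYP-D3(BJ)/6-31G(d)//B3LYP-D3(BJ)/def2-SVP, in electronic energy in the gas phase, moves the barrier, counted from the separated molecules, by 0.0 kcal/mol, which counts as about the same. Next, going from B3LYP-D3(BJ)/def2-SVP to M06-2X/6-311+G(d,p)//B3LYP-D3(BJ)/def2-SVP, in electronic energy in the gas phase, raises the barrier, counted from the separated molecules, by 2.4 kcal/mol. In the third comparison, going from B3LYP-D3(BJ)/def2-SVP to M06-2X/def2-TZVP//B3LYP-D3(BJ)/def2-SVP, in electronic energy in the gas phase, raises the barrier, counted from the separated molecules, by 4.7 kcal/mol.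

Four continuum treatments of the medium remain, two for each of two solvents. For the first treatment, going from the gas phase to a conductor-like polarizable continuum model of acetonitrile at B3LYP-D3(BJ)/def2-SVP, in electronic energy, raises the barrier, counted from the separated molecules, by 1.5 kcal/mol. The second treatment of that solvent is a separate case: going from the gas phase to the SMD (solvation model based on density) continuum model of acetonitrile at B3LYP-D3(BJ)/def2-SVP, in electronic energy, moves the barrier, counted from the separated molecules, by 1.0 kcal/mol, which counts as about the same. Turning to the other solvent, going from the gas phase to a conductor-like polarizable continuum model of toluene at B3LYP-D3(BJ)/def2-SVP, in electronic energy, moves the barrier, counted from the separated molecules, by 0.8 kcal/mol, which counts as about the same. The last treatment completes the set: going from the gas phase to the SMD (solvation model based on density) continuum model of toluene at B3LYP-D3(BJ)/def2-SVP, in electronic energy, moves the barrier, counted from the separated molecules, by 0.7 kcal/mol, which counts as about the same.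

What remains is where the step leads. The step ends with a reaction energy of -27.8 kcal/mol in electronic energy between the minima at the two ends of the path at ωB97M-V/def2-TZVP//B3LYP-D3(BJ)/def2-SVP in the gas phase. The geometry's own level gives a reaction energy of -22.0 kcal/mol in electronic energy between the minima at the two ends of the path at B3LYP-D3(BJ)/def2-SVP in the gas phase. The calculation also reports a reaction energy of -34.7 kcal/mol in electronic energy between the separate, relaxed molecules of the two sides at ωB97M-V/def2-TZVP//B3LYP-D3(BJ)/def2-SVP in the gas phase. The blind forecast of -17.0 kcal/mol for the reaction energy in electronic energy between the separate, relaxed molecules of the two sides at ωB97M-V/def2-TZVP//B3LYP-D3(BJ)/def2-SVP in the gas phase was 17.7 kcal/mol too high.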